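`COC(=O)O[C:1]1=[CH:5][C@H:6](c2ccccc2)[N:4]=[N:9][CH2:2]1>>COC(=O)O[C:1](/[CH:5]=[CH:6]/c1ccccc1)=[CH2:2].[N:4]#[N:9]`

`N#CC[C:1]1=[CH:5][C@@H:6](c2ccccc2)[N:4]=[N:9][CH2:2]1>>N#CC[C:1](/[CH:5]=[CH:6]/c1ccccc1)=[CH2:2].[N:4]#[N:9]`

As drawn, from left to right, either reaction is a retro-Diels-Alder loss of dinitrogen from a 3,6-dihydropyridazine to a diene.

The ring is common to both starting materials: six atoms, running C1, C5, C6, N4, N9, C2 and back to C1, with a carbon-carbon double bond between C5 and C1 and a nitrogen-nitrogen double bond between N4 and N9. C6 carries a phenyl group and one hydrogen, C5 carries one hydrogen, and C2 is a ring methylene. Two bonds break, C6-N4 and C2-N9, and no new bond between separate atoms forms. N4 and N9 leave as dinitrogen, their double bond now a triple bond. An open chain of four carbons stays behind: C5-C1 drops to a single bond, C6-C5 rises to a double bond, and C1-C2 rises to a double bond.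

The one change is the group on C1. In the methoxycarbonyloxy member, C1 carries an oxygen, which is bonded to a carbonyl carbon bearing a methoxy group. In the cyanomethyl member, C1 carries a methylene carbon bearing a cyano group. C1 breaks no bond itself; it sits next to C2, which loses its bond to N9. The group stays on C1 throughout. Each organic product is a diene with a terminal methylene at C2, the group on C1 and the phenyl group on C6, its C6-C5 double bond drawn trans. The other product in both reactions is dinitrogen.

Both members' barriers are counted from the reactant at its lowest located minimum; gaps of 1.0 kcal/mol or less are left uncalled; the kind of energy and the level stay the same throughout: electronic energy, at B3LYP-D3(BJ)/def2-SVP; each structure is the one optimised in the gas phase, with the solvent model added by a single-point calculation.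

The barriers in the gas phase are 8.6 kcal/mol for the methoxycarbonyloxy member and 7.5 kcal/mol for the cyanomethyl member; the cyanomethyl member's is the lower by 1.1 kcal/mol.

In a conductor-like polarizable continuum model of acetonitrile the barrier is 8.9 kcal/mol for the methoxycarbonyloxy member and 7.9 kcal/mol for the cyanomethyl member: 1.0 kcal/mol apart, and so too close to call.

Set against the gas phase, the conductor-like model of acetonitrile moves the methoxycarbonyloxy member's barrier by +0.3 kcal/mol and the cyanomethyl member's by +0.4 kcal/mol; with its sign, as the cyanomethyl member's barrier less the methoxycarbonyloxy member's, the gap reads -1.1 kcal/mol and then -1.0 kcal/mol: a move of 0.1 kcal/mol.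

With 315 pairs of 253 reactions of this class counted, 1.9 kcal/mol is the median size of a barrier's move and 0.4 kcal/mol that of a gap's; eight of ten gaps move by 0.8 kcal/mol or less; of the 144 pairs whose gap is called in the gas phase, the order in the conductor-like model of acetonitrile is the same in 124, the reverse in 1 and too close to call in 19; this pair is among those counted.

If a further pair of this class is in question, carry the gap over from the gas phase to the conductor-like model of acetonitrile unchanged and allow 0.8 kcal/mol, which covers eight cases of ten; a single barrier is another matter: its median move, 1.9 kcal/mol, is at least twice the gap's, 0.4 kcal/mol; these numbers are on the change of medium alone, not on how true the continuum model is.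

With 0.1 kcal/mol, the move of this pair's gap lies within the allowance of 0.8 kcal/mol; the cyanomethyl member has the lower barrier in the gas phase; in the conductor-like model of acetonitrile the two are too close to call.

How often such an estimate holds was counted on some computed cases of the class; for further cases it may hold less often.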